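Let us begin with what the forecaster could see: the structures, the bonds that change and the question asked, while the calculation's numbers stayed hidden from it. We write the step on the board as `COC(=O)C[C:8]#[N+:6][S-:2].CS[C:4](C)=[CH2:9]>>COC(=O)C[C:8]1=[N:6][S:2][C@@:4](C)(SC)[CH2:9]1`. The step drawn here, read from left to right, is a 1,3-dipolar cycloaddition of a nitrile sulfide to an alkene. Partner A is `COC(=O)C[C:8]#[N+:6][S-:2]`, which bears S2, N6 and C8, and partner B is `[CH2:9]=[C:4](C)SC`, which bears C4 and C9.

We read the drawing slowly, the way the forecaster had to. In partner A a chain runs from S2 through N6 to C8, with N6 and C8 joined by a triple bond, and C8 carries a methylene that bears the ester group. In partner B, C4 carries a methyl group and a methylthio group, and its double bond goes to the methylene end C9. The product as drawn holds a five-membered ring. Three of its ring atoms come from partner A and two from partner B. Two new bonds close that ring: C8-C9 forms and S2-C4 forms. C9-C4 drops to a single bond, and C8-N6 ends as a double bond in the drawing.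

Now we follow the reasoning on the board. The forecaster reasoned that C8-C9 should carry the main orbital interaction, so that contact should be the more developed one. The forecaster argued that S2-C4 should stay stretched, since a bond to sulfur should be intrinsically long and the new bond should end at a tertiary carbon. The forecaster guessed a length for each of these two contacts. For the energy, the forecaster judged that a reactive dipole and a good electron donor should keep the electronic barrier down. It reasoned that the entropy cost of forming a cyclic transition state from a complex should add to the free energy. The forecaster guessed a free-energy barrier on that footing. The forecaster concluded that the transition state should be central, since bond formation would be only part way along with an exergonic ring closure still to come.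

So to the calculation, and we take the geometry before anything else. The finished ring gives us the scale, with a C8-C9 distance of 1.52 Å at the product end of the path and an S2-C4 distance of 1.87 Å. On the carbon side the saddle point has a C8-C9 distance of 2.14 Å at the transition state; the forecast of 2.20 Å for C8-C9 is 0.06 Å longer than the calculated value and counts as a hit. At the sulfur end we find an S2-C4 distance of 3.11 Å. The forecast of 2.62 Å for S2-C4 is 0.49 Å shorter than the calculated value.

Lengths are one ruler, and we want a second one for how much bonding is there. Charges are IAO charges and bond orders are Wiberg bond orders in the IAO basis, at B3LYP-D3(BJ)/def2-SVP. The two new contacts stand at a bond order of 0.32 for C8-C9 at the transition state and a bond order of 0.17 for S2-C4. For the two bonds drawn as multiple in the partners, the saddle point shows a bond order of 2.18 for C8-N6 and a bond order of 1.57 for C9-C4. What does the path look like as a whole? The path runs in one stage, and along the path S2-C4 lags behind C8-C9. How far has each new bond come? Counted against its whole change, C8-C9 has made 33% of its change in bond order at the transition state, and S2-C4 has made 18% of its change in bond order. The two forming bonds have made 25% of their change in bond order on average. Now the place of the saddle point on the path. The blind forecast that the transition state would be central does not hold: the saddle point is early.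

Which way does charge flow between the partners? At the saddle point, partner B has given up 0.07 e of charge at the transition state, and partner A has taken up 0.07 e of charge at the transition state. The frontier orbitals of the separate partners come next on the board. The gap from the HOMO of partner B to the LUMO of partner A at B3LYP-D3(BJ)/def2-SVP, 5.2 eV, is smaller than the gap from the HOMO of partner A to the LUMO of partner B at B3LYP-D3(BJ)/def2-SVP, 6.0 eV.

That leaves the energies, and we fix our terms before writing any of them down. What follows is free energy (harmonic, 1 M) at ωB97M-V/def2-TZVP on geometries from B3LYP-D3(BJ)/def2-SVP in the gas phase wherever nothing else is named, with each barrier counted from the complex of the two partners. Bending the two partners into shape carries a price, and the electronic distortion energy of partner A at B3LYP-D3(BJ)/def2-SVP in the gas phase, 13.1 kcal/mol, is larger than that of partner B, 5.3 kcal/mol. Set against that price we have an electronic interaction energy of -17.9 kcal/mol between the two distorted partners at the transition state at B3LYP-D3(BJ)/def2-SVP in the gas phase. Across the whole path the calculation has a reaction energy in free energy (harmonic, 1 M) between the minima at the two ends of the path at ωB97M-V/def2-TZVP//B3LYP-D3(BJ)/def2-SVP in the gas phase that comes to -37.7 kcal/mol. Last comes the climb itself, where the calculation gives a 19.7 kcal/mol barrier in free energy (harmonic, 1 M) above the complex of the two partners at ωB97M-V/def2-TZVP//B3LYP-D3(BJ)/def2-SVP in the gas phase. The blind forecast of 21.0 kcal/mol for the barrier in free energy (harmonic, 1 M) above the complex of the two partners at ωB97M-V/def2-TZVP//B3LYP-D3(BJ)/def2-SVP in the gas phase lies 1.3 kcal/mol over the calculated value and counts as a hit.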